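The drawing `C[C:2]1(C)[CH:7]=[C:8](C(=O)C(F)(F)F)[CH:5]=[CH:4][S:3]1>>C[C:2](C)=[CH:7]/[C:8](C(=O)C(F)(F)F)=[CH:5]\[CH:4]=[S:3]` places two methyl groups on C2 and a trifluoroacetyl group on C8. As drawn, from left to right, this step is a six-electron ring opening of a 2H-thiopyran, in which the bond from sulfur to the saturated ring carbon breaks, to an open-chain thiocarbonyl compound with a cis middle double bond. In the reactant, the six-membered ring runs from S3 through C2, C7, C8 and C5 to C4 and back to S3. C2 carries no hydrogen, C7, C5 and C4 each bear one, and S3 bears no substituent. The two ring double bonds are C7-C8 and C5-C4, joined through C8, and the carbonyl carbon of the trifluoroacetyl group is attached directly to C8. S3-C2 breaks. C2-C7 rises to a double bond, C8-C5 rises to a double bond, and S3-C4 rises to a double bond. C7-C8 drops to a single bond, and C5-C4 drops to a single bond. In the open chain, S3 is bound to C4 alone, and C2 bears its two methyl groups and the new double bond to C7. Gas phase, electronic energies, barriers from the reactant at its lowest located minimum; the geometries come from B3LYP-D3(BJ)/def2-SVP. This step's barrier is 24.5 kcal/mol at B3LYP-D3(BJ)/def2-SVP and 33.4 kcal/mol at ωB97M-V/def2-TZVP: it moves by +8.9 kcal/mol. The moves of 290 steps computed alike in its class have the median +8.0 kcal/mol; eight of ten are found in the span from +7.2 kcal/mol to +8.5 kcal/mol: this step lies over the upper end of that span. The ωB97M-V/def2-TZVP barrier of a next step computed alike is estimated from its B3LYP-D3(BJ)/def2-SVP barrier by adding the class's median, and 0.8 kcal/mol is the allowance: for eight of ten or more of the counted steps the allowance was enough. This step's own barriers, 24.5 kcal/mol at B3LYP-D3(BJ)/def2-SVP and 33.4 kcal/mol at ωB97M-V/def2-TZVP, differ by 8.9 kcal/mol; the sum comes to 32.5 kcal/mol with the median, 0.9 kcal/mol away: outside the allowance. The 290 steps counted include this step.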